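I start with the drawing: `CC(=O)/[C:1]([CH:7]=[CH2:3])=[CH:6]/[CH:10]=[CH:2]\[CH3:4]>>CC(=O)[C:1](=[CH:7]/[CH3:3])/[CH:6]=[CH:10]\[CH:2]=[CH2:4]`. C4 is a methyl carbon at one end of the chain, bonded to C2. C3 is a methylene end at the other, bonded to C7. The acetyl group sits on C1, which lies in the middle of the chain, bonded to C6 and C7. I count the chain: C4, C2, C10, C6, C1, C7, C3. That makes seven carbons. H4 sits on C4 in the reactant and on C3 in the product, so the H4-C4 bond breaks and the H4-C3 bond forms. The drawing also moves the double bonds. C4-C2, C10-C6 and C1-C7 each rise to a double bond, while C2-C10, C6-C1 and C7-C3 each drop to a single bond.

As drawn, from left to right, this step is a [1,7]-sigmatropic hydrogen shift.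

Now I think about the height of the climb. The forecaster pictured the chain coiling into a helix to bring C4 and C3 close. The forecaster expected an extended conformer as the lowest reactant minimum. The forecaster expected the coiled form to pay a penalty in lost conjugation. The forecaster judged that the acetyl group should neither strongly help nor strongly hurt the saddle point. The forecaster concluded that the barrier would be the intrinsic cost of the shift plus that penalty.

Then the end of the step. The forecaster reasoned that both sides were conjugated trienes carrying the same acetyl group. It judged that the substitution pattern was interchanged, so the step should be close to thermoneutral. The forecaster expected a marginally downhill result because it mistakenly thought the product would put the acetyl group in conjugation with a more substituted double bond, when in fact the double bond bearing that group is trisubstituted in both reactant and product.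

Before any number, I fix the terms: energies are given in electronic energy at ωB97M-V/def2-TZVP//B3LYP-D3(BJ)/def2-SVP in the gas phase, unless something else is named, and a barrier is counted from the reactant at its lowest located minimum. The calculation gives a barrier of 25.2 kcal/mol in electronic energy above the reactant at its lowest located minimum at ωB97M-V/def2-TZVP//B3LYP-D3(BJ)/def2-SVP in the gas phase. The blind forecast of 26.0 kcal/mol for the barrier in electronic energy above the reactant at its lowest located minimum at ωB97M-V/def2-TZVP//B3LYP-D3(BJ)/def2-SVP in the gas phase came out 0.8 kcal/mol too high, which counts as a hit.

I keep the geometries and change only the level. With the saddle point and the minima on both sides kept as optimised at B3LYP-D3(BJ)/def2-SVP, the barrier in electronic energy above the reactant at its lowest located minimum in the gas phase comes to 19.2 kcal/mol at B3LYP-D3(BJ)/def2-SVP, 20.5 kcal/mol at B3LYP-D3(BJ)/6-31G(d), 23.5 kcal/mol at M06-2X/def2-TZVP, 22.9 kcal/mol at ωB97X-D/6-311+G(d,p) and 25.2 kcal/mol at ωB97M-V/def2-TZVP. I take the shifts one at a time. Set against B3LYP-D3(BJ)/def2-SVP, B3LYP-D3(BJ)/6-31G(d)//B3LYP-D3(BJ)/def2-SVP raises the barrier, counted from the reactant at its lowest located minimum, by 1.3 kcal/mol, both in electronic energy in the gas phase. Next, set against B3LYP-D3(BJ)/def2-SVP, M06-2X/def2-TZVP//B3LYP-D3(BJ)/def2-SVP raises the barrier, counted from the reactant at its lowest located minimum, by 4.3 kcal/mol, both in electronic energy in the gas phase. Then, set against B3LYP-D3(BJ)/def2-SVP, ωB97X-D/6-311+G(d,p)//B3LYP-D3(BJ)/def2-SVP raises the barrier, counted from the reactant at its lowest located minimum, by 3.7 kcal/mol, both in electronic energy in the gas phase.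

The surrounding medium is my last change to the barrier. I begin with one solvent and its two models. Going from the gas phase to a conductor-like polarizable continuum model of toluene at B3LYP-D3(BJ)/def2-SVP, in electronic energy, moves the barrier, counted from the reactant at its lowest located minimum, by 0.3 kcal/mol, which counts as about the same. Going from the gas phase to the SMD (solvation model based on density) continuum model of toluene at B3LYP-D3(BJ)/def2-SVP, in electronic energy, moves the barrier, counted from the reactant at its lowest located minimum, by 0.1 kcal/mol, which counts as about the same. I move on to the second solvent. Going from the gas phase to a conductor-like polarizable continuum model of acetonitrile at B3LYP-D3(BJ)/def2-SVP, in electronic energy, moves the barrier, counted from the reactant at its lowest located minimum, by 0.5 kcal/mol, which counts as about the same. Going from the gas phase to the SMD (solvation model based on density) continuum model of acetonitrile at B3LYP-D3(BJ)/def2-SVP, in electronic energy, moves the barrier, counted from the reactant at its lowest located minimum, by 0.3 kcal/mol, which counts as about the same.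

Where does the step lead? The path ends with a reaction energy in electronic energy between the minima at the two ends of the path at ωB97M-V/def2-TZVP//B3LYP-D3(BJ)/def2-SVP in the gas phase that comes to -0.5 kcal/mol. I also note a reaction energy in electronic energy between the minima at the two ends of the path at B3LYP-D3(BJ)/def2-SVP in the gas phase that comes to -0.4 kcal/mol. The separated molecules show a reaction energy in electronic energy between the separate, relaxed molecules of the two sides at ωB97M-V/def2-TZVP//B3LYP-D3(BJ)/def2-SVP in the gas phase that comes to -2.6 kcal/mol. The blind forecast of -1.0 kcal/mol for the reaction energy in electronic energy between the separate, relaxed molecules of the two sides at ωB97M-V/def2-TZVP//B3LYP-D3(BJ)/def2-SVP in the gas phase came out 1.6 kcal/mol too high, which counts as a hit.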